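`C[C:8](=[CH2:2])[CH-:9][N+:1]#[C:5]C(F)(F)F`

A trifluoromethyl group sits on C5 and a methyl group on C8 in `C[C:8](=[CH2:2])[CH-:9][N+:1]#[C:5]C(F)(F)F>>C[C:8]1=[CH:9][N:1]=[C:5](C(F)(F)F)[CH2:2]1`. The step drawn here, read from left to right, is a 1,5-electrocyclisation of a C-vinyl nitrile ylide. The reactant `C[C:8](=[CH2:2])[CH-:9][N+:1]#[C:5]C(F)(F)F` is an open chain with its two formal charges side by side: the minus on C9, which bears one hydrogen, and the plus on N1. Walking along from the methylene end, C2 is double-bonded to C8, C8 is singly bonded to C9, C9 is singly bonded to N1, and N1 is triple-bonded to C5. The two atoms to be joined are C2, with its two hydrogens, and C5, with no hydrogen. C5-C2 forms and closes the ring. C9-C8 rises to a double bond and C8-C2 drops to a single bond, while the carbon-nitrogen triple bond becomes a double bond. New in the product `C[C:8]1=[CH:9][N:1]=[C:5](C(F)(F)F)[CH2:2]1` is a five-membered ring with one nitrogen and no formal charge, and C2 is now its methylene, bonded to both C5 and C8. The geometries come from B3LYP-D3(BJ)/def2-SVP; the barriers, electronic energies in the gas phase, count from the reactant at its lowest located minimum. This step's barrier is 15.0 kcal/mol at B3LYP-D3(BJ)/def2-SVP and 14.9 kcal/mol at B3LYP-D3(BJ)/def2-TZVP: it moves by -0.1 kcal/mol. That move has a median of -0.7 kcal/mol in its class (73 steps computed alike) and runs from -1.1 kcal/mol to -0.4 kcal/mol in eight of ten: this step lies over the upper end of that span. What carries over to a next step computed alike is the barrier at B3LYP-D3(BJ)/def2-SVP plus the class's median, with an allowance of 0.4 kcal/mol, as an estimate of the barrier at B3LYP-D3(BJ)/def2-TZVP: eight of ten or more of the counted steps lay inside. Taken as it is, this step's barrier at B3LYP-D3(BJ)/def2-SVP misses the one at B3LYP-D3(BJ)/def2-TZVP by 0.1 kcal/mol; adding the median gives 14.3 kcal/mol and leaves 0.6 kcal/mol: outside the allowance; here the barrier at B3LYP-D3(BJ)/def2-SVP taken as it is lies nearer than the sum. This step does not belong to the 73 steps counted.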